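`C1CC1[C@H:1]1[CH:2]=[N:6][CH2:4]1`

A cyclopropyl group sits on C1 in `C1CC1[C@H:1]1[CH:2]=[N:6][CH2:4]1>>C1CC1/[CH:1]=[CH:2]\[N:6]=[CH2:4]`. C1 also carries one hydrogen and is the one stereocentre of the reactant. Its neighbours are C2, a carbon with one hydrogen, and C4, a methylene carbon. C2 is double-bonded to N6, and N6 is joined by a single bond to C4.

What rings does the reactant hold? C1, C2, N6 and C4 make up a four-membered ring. The cyclopropyl group is a second ring of three carbons, attached to that ring at C1. None of its carbons bears a label, and it stands unchanged on both sides of the arrow.

Which bonds change? The product is an open chain, so a ring bond must break, and the labels name it: C1-C4 breaks. C1-C2 rises to a double bond. N6-C4 rises to a double bond. C2-N6 drops to a single bond. As drawn, no new bond forms between atoms that were apart, and reactant and product are isomers.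

What becomes of the groups? C1 keeps its cyclopropyl group and its hydrogen, and its stereocentre is gone. The drawn product has the cyclopropyl group and N6 on the same side of C1-C2. C4 ends up as the methylene end of the chain, attached to N6 alone.

What does it cost to open this ring?

No structure was relaxed in a solvent: each number there rests on single points at the gas-phase geometries and is set against the gas phase; energies are electronic, at B3LYP-D3(BJ)/def2-SVP, the barrier counted from the minimum at the reactant end of the path; 0.5 kcal/mol or less counts as about the same. The calculation gives the ring opening a barrier of 37.1 kcal/mol in the gas phase.

For acetonitrile, the conductor-like model raises the barrier by 0.5 kcal/mol; SMD raises it by 1.3 kcal/mol: the first counts as about the same as in the gas phase. For toluene, the conductor-like model raises the barrier by 0.3 kcal/mol; SMD raises it by 0.9 kcal/mol: the first counts as about the same as in the gas phase. Acetonitrile and toluene leave the barrier about where the other does, 0.2 kcal/mol apart, both in the conductor-like model.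

Charges are IAO charges. As drawn, the labelled atoms are the ring carbons C1, C2 and C4 and the ring nitrogen N6: C1-C4 breaks, C1-C2 rises to a double bond, N6-C4 rises to a double bond and C2-N6 drops to a single bond. At the transition state the labelled atoms bear about as much charge, signs aside, as at the reactant end of the path. Of every 100 steps computed alike whose labelled atoms bear about as much charge, signs aside, at the transition state, acetonitrile in the conductor-like model lowers the barrier in 51, leaves it about the same in 33 and raises it in 16: this step is one of the 33 with about the same barrier; in SMD acetonitrile raises this step's barrier.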